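Student: Can you walk me through how these two molecules join, bond by bond?

Tutor: Gladly. We begin at the reactant end of the path, with both molecules still carrying the bonds drawn on the left of the reaction: `O=C1CC[N+:8](=[CH2:2])[N-:4]1.NC(=O)[CH:3]=[CH2:6]>>NC(=O)[C@@H:3]1[N:4]2C(=O)CC[N:8]2[CH2:2][CH2:6]1`

The step drawn here, read from left to right, is a 1,3-dipolar cycloaddition of an azomethine imine to an alkene.

Read the structures slowly. The azomethine imine `[CH2:2]=[N+:8]1CCC(=O)[N-:4]1` is a five-membered ring that contains a carbonyl group and two nitrogens side by side. N8 carries the formal positive charge and a double bond to the methylene carbon C2, which stands outside the ring. N4 carries the formal negative charge and is bonded to N8 and to the carbonyl carbon. Two methylene groups complete the ring, leading from that carbonyl carbon round to N8. In the alkene `[CH2:6]=[CH:3]C(N)=O`, C6 is the terminal methylene carbon and C3 bears the carbamoyl group.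

Now compare the two sides of the drawing. Two bonds form: C2-C6 and N4-C3. C2-N8 drops to a single bond, and so does C6-C3. The atoms C3, N4, N8, C2 and C6 make up the new ring, and C3 keeps its carbamoyl group. The product as drawn has two five-membered rings that share the nitrogen-nitrogen bond. The path we follow runs through an endo transition state, with the carbonyl of the carbamoyl group s-cis to the reacting C6-C3 double bond.

For the numbers on the way, energies are given in electronic energy at B3LYP-D3(BJ)/def2-SVP in the gas phase and a barrier is counted from the complex of the two partners, unless something else is named. The bond orders are of Wiberg's kind, in the IAO basis and the charges are IAO charges.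

Look at the atom pairs C2, C6 and N4, C3. At 25% of the stretch of the path in which the bonds change, the electronic energy at B3LYP-D3(BJ)/def2-SVP in the gas phase is 7.8 kcal/mol above the complex of the two partners, with C2-C6 at 2.24 Å (bond order 0.27), N4-C3 at 2.51 Å (0.14).

Where does the transition state lie? The transition state comes at 36% of the stretch of the path in which the bonds change. The calculation gives that saddle point a barrier of 9.4 kcal/mol in electronic energy above the complex of the two partners at B3LYP-D3(BJ)/def2-SVP in the gas phase. Beside it stands a barrier of 13.4 kcal/mol in electronic energy above the complex of the two partners at ωB97M-V/def2-TZVP//B3LYP-D3(BJ)/def2-SVP in the gas phase.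

How far have the two forming bonds come at that saddle point? Early or late is judged here by the bond orders: on average the two forming bonds have come 34% of their way at the transition state (early under 40%, late over 60%), which makes it early; the place on the way, in per cent of the stretch, is a second measure.

And which of the two has come further there? At the transition state, C2-C6 is further along than N4-C3.

Do the bonds change together or one after the other? Along the path N4-C3 lags behind C2-C6. In figures, C2-C6 reaches half of its change at 38% of the stretch of the path in which the bonds change, and N4-C3 reaches half of its change at 66% of that stretch. Along the path the bonds change in one stage.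

Look once more at C2-C6 and N4-C3. At 49% of the stretch of the path in which the bonds change, the electronic energy at B3LYP-D3(BJ)/def2-SVP in the gas phase is 6.3 kcal/mol above the complex of the two partners, with C2-C6 at 1.80 Å (bond order 0.72), N4-C3 at 2.34 Å (0.33).

The path goes on beyond the point at 49% of that stretch: the energy there is still 39.9 kcal/mol above the minimum at the product end of the path. For the step as a whole, the calculation gives a reaction energy of -33.6 kcal/mol in electronic energy between the minima at the two ends of the path at B3LYP-D3(BJ)/def2-SVP in the gas phase.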